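How high is the barrier of this step, and what margin do I keep for a further step of its class?

Let us begin with the groups at the reacting atoms. In `C[C:9]#[N+:7][CH2-:4]`, a methyl group sits on C9, C9 is triply bonded to the positively charged N7, and N7 carries the negatively charged methylene carbon C4. In `CS[C:5](C)=[CH2:8]`, a methyl group and a methylthio group both sit on C5, and C5 is doubly bonded to the methylene end C8.

The step drawn here, read from left to right, is a 1,3-dipolar cycloaddition of a nitrile ylide to an alkene.

Two bonds form: C9-C5 joins the two carbons that bear methyl groups, and C4-C8 joins the two methylene carbons. C5-C8 drops to a single bond, and the triple bond at N7 becomes a double bond.

The product, `CS[C@:5]1(C)[C:9](C)=[N:7][CH2:4][CH2:8]1`, has a new five-membered ring, closed by those two bonds. In it, C5 bears the methyl and methylthio groups as a stereocentre, and C9 bears its methyl group and the double bond to N7.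

The two barriers told here count from the separated molecules; in this class two molecules meet at the saddle point; all at B3LYP-D3(BJ)/def2-SVP, geometries and harmonic frequencies too, as ideal gases at 298.15 K and 1 atm each. The Gibbs free energy of activation is the electronic barrier plus the changes in zero-point energy and thermal enthalpy, plus the entropy term, which is minus the temperature times the change in entropy. For this step the calculation gives 2.5 kcal/mol in electronic energy and 15.4 kcal/mol in free energy: its correction is +12.9 kcal/mol. By itself the entropy term is +12.4 kcal/mol: two molecules that moved freely are one unit at the saddle point, and that motion is now vibration. +13.1 kcal/mol is the median correction over 111 of the class's steps, and +12.6 kcal/mol to +13.8 kcal/mol holds four in five of them; the step told here lies inside that range. With 13.1 kcal/mol added, the electronic barrier met the barrier in free energy within 0.7 kcal/mol in at least four of five counted steps; the same serves for a further step of the class. Here: 15.6 kcal/mol by the sum, 15.4 kcal/mol by the calculation: 0.2 kcal/mol apart, inside the margin.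

How often such an estimate holds was counted on some computed cases of the class; for further cases it may hold less often.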